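On seeing the enediol with its pendant carboxylic acid, the forecaster pictured one rearrangement in which the acid group is taken apart and delivered across the double bond. The drawn structures fix what has to happen. In the reactant `C/[C:7](O)=[C:9](\O)C[C:8](=O)[OH:6]`, C7 and C9 are the two carbons of the double bond, each bearing a hydroxyl group. C7 carries the methyl group as well, and C9 is joined through a methylene group to the acid carbon C8, which holds the hydroxyl oxygen O6. In the product `C[C:7](O)([OH:6])[C:9]1(O)C[C:8]1=O`, C9, the methylene carbon and C8 make up a three-membered ring, C8 keeps its carbonyl oxygen, and C7 holds two hydroxyl groups. The bond C8-C9 forms, the bond C7-O6 forms, and the bond C8-O6 breaks. The double bond C9-C7 drops to a single bond.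

The forecaster reasoned that a four-centre transfer across a double bond would lack a cyclic array of orbitals with good overlap, and it thought that such a geometry would be forced and costly. It reasoned further that the product would be burdened both by the small ring with a carbonyl group inside it and by the geminal diol on C7. The step was expected to cost energy for that reason, and the transition state was expected to look like the product. The forecaster thought that the hydroxyl and methyl groups could supply some electron density to the carbons of the former double bond, but it judged that this would not offset the geometric cost. The barrier was expected to lie where unassisted four-centre additions to alkenes were thought to lie. The forecaster expected a late transition state. In it the new carbon-carbon bond should already have come some way, and the breaking carbon-oxygen bond should be stretched beyond a single bond yet not severed.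

The geometry of the saddle point comes before any energy. The reacting atoms C8, C9, C7 and O6 form a ring of four atoms there, and the stationary point is characterised by a single imaginary frequency of 575i cm-1. For the ring-closing contact, the optimised structure has C8-C9 at 1.56 Å at the transition state, to be set beside C8-C9 at 1.49 Å at the product end of the path. The blind forecast of 2.05 Å for C8-C9 at the transition state came out 0.49 Å too long. The departing hydroxyl oxygen is the next question. The computed path starts with C8-O6 at 1.34 Å at the reactant end of the path, and the saddle point shows C8-O6 at 1.69 Å at the transition state. On this carbon-oxygen distance, the forecast of 1.95 Å for C8-O6 came out 0.26 Å too long. The oxygen's new contact is found as C7-O6 at 1.90 Å, against C7-O6 at 1.42 Å at the product end of the path.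

How far each bond has come is a matter of bond orders, and a convention is needed: the charges are IAO charges and the bond orders are of Wiberg's kind, in the IAO basis, at B3LYP-D3(BJ)/def2-SVP. In these terms C8-C9 has covered 78% of the way to its product bond order at the transition state, while C7-O6 has covered 44% of the way to its product bond order. For the breaking bond, C8-O6 has covered 52% of the way to its product bond order. The former double bond appears as C9-C7 with a bond order of 1.05. As for the sequence, along the path C8-C9 changes before C7-O6, and along the path C8-O6 and C7-O6 change together. The motion across the saddle point is distributed differently: of the stretching of the three forming and breaking bonds in the imaginary mode, C7-O6 makes up 59%, and of the stretching of the three forming and breaking bonds in the imaginary mode, C8-C9 makes up 12%. The charge on the carbon that receives the oxygen goes from C7 with a charge of 0.13 e at the reactant end of the path to C7 with a charge of 0.40 e at the transition state. On average the three forming and breaking bonds stand at 58% of their change in bond order. Regarding the position of the saddle point on the path, the blind forecast that the transition state would be late does not hold: this is a central transition state.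

The energies remain, and their convention is stated once: unless something else is named, an energy here is an electronic energy at ωB97M-V/def2-TZVP on geometries from B3LYP-D3(BJ)/def2-SVP in the gas phase, and a barrier is counted from the minimum at the reactant end of the path. The calculation gives a reaction energy of 39.7 kcal/mol in electronic energy between the minima at the two ends of the path at ωB97M-V/def2-TZVP//B3LYP-D3(BJ)/def2-SVP in the gas phase. The climb to the saddle point comes out as a 79.6 kcal/mol barrier in electronic energy above the minimum at the reactant end of the path at ωB97M-V/def2-TZVP//B3LYP-D3(BJ)/def2-SVP in the gas phase. The blind forecast of 58.0 kcal/mol for the barrier in electronic energy above the minimum at the reactant end of the path at ωB97M-V/def2-TZVP//B3LYP-D3(BJ)/def2-SVP in the gas phase came out 21.6 kcal/mol too low.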